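Look at the reactant `C/[CH:2]=[C:8](/N)[C:3](=[O:6])[OH:1]` as it is drawn, and at what sits around the reacting atoms. C2 is an alkene carbon that carries a methyl group and one hydrogen. Its partner in the double bond, C8, carries an amino group and the carboxyl carbon C3. C3 holds the carbonyl oxygen O6 and the hydroxyl oxygen O1. Now compare the product `C[C@H:2]([OH:1])[C:8](N)=[C:3]=[O:6]`. The hydroxyl group has moved: C2-O1 forms and C3-O1 breaks. C8-C2 drops to a single bond, and C3-C8 rises to a double bond. The atoms C2, C8, C3 and O1 make up a ring of four atoms at the transition state.

What would you say with the structures alone in front of you? A forecaster who saw no number tried just that. The forecaster reasoned that a hydroxyl shift through so small a ring should be electronically disfavoured, so it expected a very high barrier. It reasoned that the reactant would give up stability on the way to the product, so the step should be uphill and the transition state should come late. The forecaster thought that the lone pair of the amino group could support the carboxyl carbon as the hydroxyl oxygen departs, which is probably mistaken, since that lone pair feeds C2 rather than C3; on that premise, the old carbon-oxygen bond was expected to give way before the new one closes. The forecaster judged that no stable charged species would be available as a resting place in the gas phase, so it expected a single passage over one transition state.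

Now walk along the path. Two conventions are needed for that: energies are given in electronic energy at B3LYP-D3(BJ)/def2-SVP in the gas phase, unless something else is named, and a barrier is counted from the minimum at the reactant end of the path, and by bond order is meant the Wiberg bond order in the IAO basis.

Where do the two carbon-oxygen contacts stand at the start of the stretch? The calculation gives a clear snapshot of O1 between its two carbons: at 1% of the stretch of the path in which the bonds change the electronic energy at B3LYP-D3(BJ)/def2-SVP in the gas phase is 33.4 kcal/mol above the minimum at the reactant end of the path, with C2-O1 at 2.31 Å (bond order 0.04), C3-O1 at 1.39 Å (1.00).

Next, look at the top. How high is it? The calculation gives a barrier of 71.5 kcal/mol in electronic energy above the minimum at the reactant end of the path at B3LYP-D3(BJ)/def2-SVP in the gas phase. On the same geometry it gives a barrier of 70.8 kcal/mol in electronic energy above the minimum at the reactant end of the path at ωB97M-V/def2-TZVP//B3LYP-D3(BJ)/def2-SVP in the gas phase. As for the height, the blind forecast of 55.0 kcal/mol for the barrier in electronic energy above the minimum at the reactant end of the path at B3LYP-D3(BJ)/def2-SVP in the gas phase came out 16.5 kcal/mol too low.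

Where along the stretch does that top lie? According to the calculation, the transition state comes at 43% of the stretch of the path in which the bonds change. On the position, the blind forecast that the transition state would be late does not hold: judged by how far the bond changes have come, the transition state is central.

Step just past the top and look again at O1 and its two carbon neighbours. There the calculation finds that at 48% of the stretch of the path in which the bonds change the electronic energy at B3LYP-D3(BJ)/def2-SVP in the gas phase is 70.1 kcal/mol above the minimum at the reactant end of the path, with C2-O1 at 1.79 Å (bond order 0.60), C3-O1 at 1.66 Å (0.56).

Does the path pause anywhere between its ends? On its shape, the blind forecast that the path would run in one stage holds: along the path the bonds change in one stage.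

One question is left, and it concerns the sequence of the two carbon-oxygen bonds. The calculation marks each of them separately: C2-O1 reaches half of its change at 43% of the stretch of the path in which the bonds change, and C3-O1 reaches half of its change at 49% of that stretch. On the sequence, the blind forecast that C3-O1 would change before C2-O1 along the path has the numbers leaning against it: they put C2-O1 ahead, though not by enough on every measure for a firm call.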